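A: The bonds to make and break stand in `O1[C@@]23[C@H]4O[C@]1(CC[C@H]3[C@@H](CC[C@H]2[C:7](=[CH2:6])C(O4)=O)C)C.C1CCC[CH:2]C1>>C1CC[CH:2]([CH2:6][C:7]2[C@@H]3CC[C@@H](C)[C@@H]4CC[C@]5(C)O[C@H]([C@]34O5)OC2=O)CC1`. C6-C2 forms, C6-C7 becomes single, and nothing breaks. C6 is the methylene carbon of the substrate, C7 is the ring carbon that bears the carbonyl group, and C2 is the radical carbon of the cyclohexyl radical. In the product, C6 is bonded to C2 and C7 is the radical carbon. In kind, the step is an attack of a carbon radical at the methylene carbon of an alkene that bears a carbonyl group.

B: That gives one saddle point. How high is it, which kind of energy are we quoting, and what happens to the height if the count begins somewhere else?

A: Fix the terms before any number: the scale is gas-phase electronic energy, from the separated molecules, unless noted. The origin of energies and structures is OrbMol v2 (a neural network potential). On those terms the step has a 4.5 kcal/mol barrier, in electronic energy, above the isolated molecules. The barrier belongs to a single starting conformer.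

B: That is the bare electronic energy. I want free energy next, so how are the low modes handled?

A: Each vibration's entropy lies between that of a harmonic oscillator and that of a free rotor, the softer vibrations sitting closer to the rotor, while zero-point energy and enthalpy stay harmonic. With that treatment, on the scale of free energy (1 atm, 298 K, low modes treated after Grimme), the barrier counted from the isolated molecules lies 14.4 kcal/mol above its value in electronic energy. The step now has an 18.9 kcal/mol barrier, in free energy, above the separate molecules.

B: Both of those numbers share one zero. Where else can a count for two partners begin?

A: It can begin at the minimum that the two partners form with each other. The electronic barrier is 5.1 kcal/mol higher from the two partners' complex than from the separate molecules. Seen from there, this step has a 9.6 kcal/mol barrier, in electronic energy, above the two partners' complex.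

B: And in free energy, seen from that same minimum?

A: This step has an 11.1 kcal/mol barrier, in free energy, above the two partners' complex.

B: Where does the step lead?

A: This step has a reaction energy of -20.6 kcal/mol, in electronic energy, from start to end of the path (the zero here is the complex, not the isolated molecules). The potential was fitted to ωB97M-V with def2-TZVPD. The energy of the separated reactants was raised by four tenths of a kcal/mol, to agree with DFT on steps of this kind.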